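Which bonds change in the step `C[C:9](=[O:6])[CH:4]=[C:3]=[O:7].Brc1ccc([C:2]#[CH:10])cc1>>C[c:9]1[o:6][c:2](-c2ccc(Br)cc2)[cH:10][c:3](=[O:7])[cH:4]1`, and what barrier does this step carry in two kinds of calculation?

A methyl group sits on C9, the carbonyl carbon that bears O6. C9 is joined through C4, which carries one hydrogen, to C3, the ketene carbon that bears O7. On the alkyne, C2 carries a phenyl ring with bromine at the para position, and C10, the terminal carbon, carries one hydrogen. The step drawn here, read from left to right, is a [4+2] cycloaddition of an alpha-oxoketene with an alkyne to a 4H-pyran-4-one.

The four-atom unit of the ketene runs O6, C9, C4, C3, and the two-atom unit of the alkyne is C2 and C10. The bond O6-C2 forms and joins the carbonyl oxygen of the ketene to the alkyne carbon that bears the bromophenyl ring. The new bond C3-C10 joins the ketene carbon to the terminal alkyne carbon. Within the four-atom unit, O6-C9 drops to a single bond, C9-C4 rises to a double bond, and C4-C3 drops to a single bond. The triple bond C2-C10 becomes a double bond. Neither the methyl group nor the bromophenyl ring has a bond among those that change, and C4 and C10 each keep their hydrogen.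

The product holds a new six-membered ring of O6, C2, C10, C3, C4 and C9, with O6 as its one ring oxygen. In this ring C9 bears the methyl group, C2 the bromophenyl ring, and C3 the carbonyl oxygen O7.

Electronic energies in the gas phase, barriers from the separated molecules; both levels on geometries from B3LYP-D3(BJ)/def2-SVP. 10.8 kcal/mol at B3LYP-D3(BJ)/def2-SVP, 19.9 kcal/mol at ωB97M-V/def2-TZVP: this step's barrier moves by +9.1 kcal/mol between the two. Over 47 steps of the class, computed alike, that change has a median of +7.3 kcal/mol; its middle eight tenths run from +6.1 kcal/mol to +8.3 kcal/mol: this step lies over the upper end of that span. The barrier at B3LYP-D3(BJ)/def2-SVP with the class's median added came within 1.2 kcal/mol of the barrier at ωB97M-V/def2-TZVP in eight of ten or more of these steps: allow for as much on a next step of the class. This step's own sum, 18.1 kcal/mol, misses its barrier at ωB97M-V/def2-TZVP by 1.8 kcal/mol: more than the allowance.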